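Which bonds form and break in the step `[CH:9]#[CH:5].Cl[B:3](c1ccccc1)[Cl:1]>>Cl[B:3](c1ccccc1)/[CH:9]=[CH:5]\[Cl:1]`, and what stands on each of its two sides? One hydrogen is the sole substituent on each of the reacting carbons C9 and C5 of ethyne, `[CH:9]#[CH:5]`, and these two atoms share a triple bond. The reacting boron B3 of dichloro(phenyl)borane, `Cl[B:3]([Cl:1])c1ccccc1`, bears a phenyl group and two chlorine atoms; the chlorine that reacts is labelled Cl1. As drawn, from left to right, this step is a haloboration of an alkyne, boron and the halogen adding to one side over four centres. The left side holds two separate molecules, and the right side holds one, `[Cl:1]/[CH:5]=[CH:9]\[B:3](Cl)c1ccccc1`, an alkenylborane. Two bonds are new on the right side: C9-B3 forms between carbon C9 and boron, and C5-Cl1 forms between carbon C5 and the chlorine. One bond is gone: B3-Cl1 breaks, and Cl1 stands on carbon in the product. C9-C5 is drawn as a triple bond on the left side and as a double bond on the right side. In the drawing, B3 on C9 and Cl1 on C5 stand cis across that double bond. Beyond its hydrogen, C9 carries the boron group with its phenyl ring and its other chlorine, and C5 carries a chlorine atom: the two ends of the double bond bear different groups. Both reaction energies are taken between the separate, relaxed molecules of the two sides, the reactant side's energy being taken off the product side's; throughout this class two molecules become one; geometries, harmonic frequencies and energies are all computed at B3LYP-D3(BJ)/def2-SVP in the gas phase; 298.15 K, every species an ideal gas at 1 atm. For this step the calculation gives a reaction energy of -20.0 kcal/mol in electronic energy and of -7.5 kcal/mol in free energy: its correction is +12.5 kcal/mol. +10.0 kcal/mol is the entropy term by itself: two freely moving molecules have become one, which trades translation and rotation for vibration; the remaining +2.5 kcal/mol of the correction comes from zero-point energy and thermal enthalpy. Class aside, over 22,021 computed steps in which two molecules become one, none larger than 28 non-hydrogen atoms, the corrections have their median at +18.1 kcal/mol; +16.1 kcal/mol to +19.7 kcal/mol holds four in five; without a class to go by, the estimate is the electronic reaction energy plus 18.1 kcal/mol, give or take 2.0 kcal/mol. The margin is too narrow for some kinds of joining, though, whose correction is only about 15 kcal/mol. The 62 steps counted for this class have their median correction at +13.7 kcal/mol, and four in five of the corrections lie between +12.6 kcal/mol and +14.6 kcal/mol; this step lies under that range. The class's rule gives a further step's reaction energy in free energy as its electronic reaction energy plus 13.7 kcal/mol, give or take 1.1 kcal/mol, as far as that range reaches from the median; both margins are on the correction between the two kinds of energy, neither on the level's own error. Worked on this step, the rule by the count of molecules gives -1.9 kcal/mol; computed: -7.5 kcal/mol; 5.6 kcal/mol apart, outside the count's margin of 2.0 kcal/mol. The class's rule yields -20.0 kcal/mol plus 13.7 kcal/mol, that is -6.3 kcal/mol, and leaves 1.2 kcal/mol to the computed -7.5 kcal/mol: outside the class's margin of 1.1 kcal/mol; the nearer estimate is the class's.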